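The forecaster saw the structures, the bonds that change, the level and the medium. It saw no number of the calculation. I start from the same drawing. The reaction is `[NH:1]=[CH2:8].[H]/N=C\[CH:4]([OH:2])[CH2:6]C>>[H]/N=C\[CH:4]=[O:2].C[CH2:6][CH2:8][NH2:1]`. Partner A is `[H]/N=C\[CH:4]([OH:2])[CH2:6]C`, which bears O2, C4, H2 and C6, and partner B is `[CH2:8]=[NH:1]`, which bears N1 and C8.

I read the atoms one at a time. O2 carries H2 and is bonded to C4. C4 is also bonded to C6, the methylene end of an ethyl group. N1 is doubly bonded to C8, and C8 has nothing beyond its two hydrogens. Two bonds form: C8-C6 and N1-H2. Two bonds break: C6-C4 and H2-O2. C4-O2 rises to a double bond. C8-N1 drops to a single bond. I walk the reacting atoms in order: O2, H2, N1, C8, C6, C4, and back to O2. That makes a ring of six atoms at the transition state.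

Now I follow the forecaster. The forecaster reasoned that a saturated carbon crossing such a cycle would be costly. It reasoned that C6 would have to bond partly to C4 and C8 at once, with poor overlap. The forecaster expected a costly step and committed to a figure for the barrier. It expected the hydrogen to travel a good part of its way and still stay closer to O2 than to N1. It expected C8-C6 to lag, long yet with clear bonding. The forecaster judged that the transition state would be central because the breaking at C6 and the making at C8 would both be partial and the energy change would be mild.

That is the forecast. I turn to the calculation. I need one convention before any energy: unless something else is named, an energy here is an electronic energy at ωB97M-V/def2-TZVP on geometries from B3LYP-D3(BJ)/def2-SVP in the gas phase, and a barrier is counted from the complex of the two partners. I compare the two ends of the path and get a reaction energy of -3.2 kcal/mol in electronic energy between the minima at the two ends of the path at ωB97M-V/def2-TZVP//B3LYP-D3(BJ)/def2-SVP in the gas phase.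

Now the climb. One reference point is the pair of separated molecules, with a 53.5 kcal/mol barrier in electronic energy above the separated molecules at B3LYP-D3(BJ)/def2-SVP in the gas phase. From the complex, the calculation gives the step a 70.5 kcal/mol barrier in electronic energy above the complex of the two partners at ωB97M-V/def2-TZVP//B3LYP-D3(BJ)/def2-SVP in the gas phase. The blind forecast of 40.0 kcal/mol for the barrier in electronic energy above the complex of the two partners at ωB97M-V/def2-TZVP//B3LYP-D3(BJ)/def2-SVP in the gas phase came out 30.5 kcal/mol too low.

What pays for that climb? I pull the transition state apart into its two partners. Partner A needs 109.4 kcal/mol of electronic energy to distort partner A into its transition-state shape at B3LYP-D3(BJ)/def2-SVP in the gas phase. Partner B needs 5.9 kcal/mol of electronic energy to distort partner B into its transition-state shape at B3LYP-D3(BJ)/def2-SVP in the gas phase. Against those stands an electronic interaction energy of -61.9 kcal/mol between the two distorted partners at the transition state at B3LYP-D3(BJ)/def2-SVP in the gas phase.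

Next, the bonds themselves. Bond orders are Wiberg bond orders in the IAO basis and charges are IAO charges, at B3LYP-D3(BJ)/def2-SVP. I take the new carbon-carbon bond. It has C8-C6 at 1.53 Å at the product end of the path, and on the way there it has C8-C6 at 2.38 Å at the transition state. The forecast of 2.20 Å for C8-C6 came out 0.18 Å too short.

Now the oxygen-hydrogen bond. It starts from H2-O2 at 0.98 Å at the reactant end of the path. Then comes H2-O2 at 1.44 Å at the transition state. The forecast of 1.20 Å for H2-O2 came out 0.24 Å too short.

The carbon-carbon bond that breaks runs from C6-C4 at 1.54 Å at the reactant end of the path to C6-C4 at 2.18 Å at the transition state. The hydrogen's new partner shows N1-H2 at 1.10 Å. The forecast that the hydrogen would stay closer to O2 than to N1 does not hold.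

Charge crosses between the two molecules as well. Partner A has taken up 0.15 e of charge at the transition state, and partner B has given up 0.15 e of charge at the transition state.

How far has each bond come? For the forming pair, C8-C6 has covered 30% of the way to its product bond order at the transition state, and N1-H2 has covered 67% of the way to its product bond order. For the breaking pair, C6-C4 has covered 53% of the way to its product bond order, and H2-O2 has covered 71% of the way to its product bond order. I pool them now: the four forming and breaking bonds have made 55% of their change in bond order on average. The step carries a synchronicity of 0.84 at the transition state. The blind forecast that the transition state would be central holds: the transition state is central.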